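Look at what surrounds the reacting atoms in the drawing: `O=C([C@H]1C[C@H:3]2[CH:8]=[N:7][C@@H:4]1[N:9]=[N:2]2)C(F)(F)F>>O=C([C@H]1C[CH:3]=[CH:8][N:7]=[CH:4]1)C(F)(F)F.[N:2]#[N:9]`. As drawn, from left to right, this step is a retro-Diels-Alder loss of dinitrogen from the bicyclic adduct of an azine and an alkene.

On the left stands one molecule, a bicycle with three bridges of two atoms each between two ring-junction carbons. Those junction carbons are C3 and C4, and each bears one hydrogen. The first bridge is N2 and N9, joined by a double bond, with N2 on C3 and N9 on C4. The second is C8 and N7, also joined by a double bond, with C8 on C3 and N7 on C4. The third is a saturated pair of carbons: a methylene on C3 and, on C4, a ring carbon bearing the trifluoroacetyl group, a ketone with a trifluoromethyl group on its carbonyl carbon.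

On the right stand two molecules. One is dinitrogen. The other is a six-membered ring of five carbons and one nitrogen, with two double bonds and the trifluoroacetyl group on its saturated ring carbon.

No link between new partners appears. C3-N2 breaks and N9-C4 breaks. N2-N9 rises to a triple bond. C3-C8 rises to a double bond, C4-N7 rises to a double bond, and N7-C8 drops to a single bond.

A reaction energy is the difference between the separate, relaxed molecules of the two sides; the two levels differ in how the energy is computed, not in the structures: the geometries are those of B3LYP-D3(BJ)/def2-SVP; all energies are electronic energies in the gas phase. The reaction energy of this step is -29.7 kcal/mol at B3LYP-D3(BJ)/def2-SVP, -32.8 kcal/mol at ωB97M-V/def2-TZVP: a shift of -3.1 kcal/mol. In this class, with 538 steps counted, the same change of level shifts the reaction energy by -3.1 kcal/mol in the median, by -3.6 kcal/mol to -2.4 kcal/mol in eight of ten; this step is among those counted and lies inside that span. For a further step of this class, take 3.1 kcal/mol off its reaction energy at B3LYP-D3(BJ)/def2-SVP to estimate the one at ωB97M-V/def2-TZVP, with a margin of 0.7 kcal/mol (how far that span reaches from its median); it is the shift's spread that the margin measures: how near either level comes to the true value is another matter. Worked on this step, -29.7 kcal/mol less 3.1 kcal/mol makes -32.8 kcal/mol: the value at ωB97M-V/def2-TZVP, to the tenth.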